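Start with the groups that sit on the reacting atoms, read off the structures as drawn: `N#CC[N:8]=[N+:6]=[N-:2].CC(=O)[C:1]#[CH:5]>>CC(=O)[c:1]1[n:8](CC#N)[n:6][n:2][cH:5]1`. The step drawn here, read from left to right, is a 1,3-dipolar cycloaddition of an azide to an alkyne.

The azide, `N#CC[N:8]=[N+:6]=[N-:2]`, is a chain of three nitrogens: N8, N6 and N2, drawn with two double bonds. N8 is the substituted end and carries a cyanomethyl group, a methylene carbon that links N8 to the cyano group. N6 is the middle nitrogen and has the formal plus charge. N2 is the bare end, with the formal minus charge and no substituent.

The alkyne, `CC(=O)[C:1]#[CH:5]`, has its triple bond between C1 and C5. C1 is the inner carbon and carries an acetyl group, a ketone carbonyl with a methyl group on it. C5 is the terminal carbon and carries one hydrogen. Each partner therefore has two different ends: cyanomethyl and bare on the azide, acetyl and hydrogen on the alkyne.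

The labels pair those ends up. The new bond N8-C1 joins the nitrogen that carries the cyanomethyl group to the carbon that carries the acetyl group. The new bond N2-C5 joins the bare nitrogen to the carbon that carries the hydrogen. Two bonds form and none breaks. N6 gains no new partner. N8-N6 and N6-N2 are drawn double in the azide and as ring bonds in the product, and C1-C5 is drawn triple in the alkyne and as a ring bond in the product.

What is new in the product, `CC(=O)[c:1]1[cH:5][n:2][n:6][n:8]1CC#N`, is a five-membered ring of C1, N8, N6, N2 and C5, with three nitrogens in a row and two carbons. C1 bears the acetyl group, N8 the cyanomethyl group and C5 its hydrogen, while N6 and N2 bear nothing. The formal charges of the azide are gone.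

Counted from the separated molecules; in this class two molecules meet at the saddle point; all at B3LYP-D3(BJ)/def2-SVP, geometries and harmonic frequencies too, as ideal gases at 298.15 K and 1 atm each. A Gibbs free energy of activation adds to the electronic barrier the changes in zero-point energy, thermal enthalpy and, times minus the temperature, entropy. In electronic energy 7.7 kcal/mol, in free energy 20.7 kcal/mol: this reaction's correction comes to +13.0 kcal/mol. By itself the entropy term is +12.6 kcal/mol: two molecules that moved freely are one unit at the saddle point, and that motion is now vibration. 132 reactions of the class are counted: their median correction is +12.4 kcal/mol, and four of five run from +11.5 kcal/mol to +14.1 kcal/mol; here it lies inside that range. Adding 12.4 kcal/mol to the electronic barrier of each of these reactions gave the one in free energy to within 1.7 kcal/mol in at least four cases in five: the margin to keep. 7.7 kcal/mol plus 12.4 kcal/mol makes 20.1 kcal/mol; computed: 20.7 kcal/mol; the gap, 0.6 kcal/mol, lies inside the margin.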